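The azide `C=C[N:5]=[N+:8]=[N-:7]` carries a vinyl group on N5; its central nitrogen N8 bears a formal positive charge and its terminal nitrogen N7 a formal negative charge. The alkene `C[C:6](C(=O)C(F)(F)F)=[CH2:4]` carries a methyl group and a trifluoroacetyl group on C6, and its other alkene carbon, C4, is a methylene end. The product side holds one molecule, the triazoline `C=C[N:5]1[N:8]=[N:7][CH2:4][C@:6]1(C)C(=O)C(F)(F)F`. As drawn, from left to right, this step is a 1,3-dipolar cycloaddition of an azide to an alkene. Two bonds form: N5-C6 and N7-C4. The new bonds link the ends of the three-nitrogen chain to the two alkene carbons, and a five-membered ring closes, made up of N5, N8, N7, C4 and C6. No connection between two atoms is gone on the product side. The N5-N8 double bond drops to a single bond, and the C6-C4 double bond drops to a single bond. The one double bond of the ring lies between N8 and N7, and the product is drawn with no formal charges. In the product, C6 bears N5, C4, the methyl group and the carbonyl carbon, and the drawing gives this centre a defined configuration. All energies are electronic energies in the gas phase; each reaction energy is taken between the separate, relaxed molecules of the two sides; the geometries come from B3LYP-D3(BJ)/def2-SVP and stay the same at both levels. At B3LYP-D3(BJ)/def2-SVP this step's reaction energy is -25.1 kcal/mol; at B3LYP-D3(BJ)/def2-TZVP it is -17.4 kcal/mol: a shift of +7.7 kcal/mol. For this class (636 counted steps), the shift has its median at +6.8 kcal/mol; +6.1 kcal/mol to +8.1 kcal/mol holds eight of ten; this step is among those counted and lies inside that span. With a further step of this class in hand, the estimate of the reaction energy at B3LYP-D3(BJ)/def2-TZVP is the value at B3LYP-D3(BJ)/def2-SVP plus 6.8 kcal/mol, usually to within 1.3 kcal/mol, as far as that span reaches from the median; the margin is on the shift between the two levels alone, not on how accurate either level is. This step by the rule: -25.1 kcal/mol plus 6.8 kcal/mol comes to -18.3 kcal/mol; the value computed at B3LYP-D3(BJ)/def2-TZVP is -17.4 kcal/mol, 0.9 kcal/mol away, inside the margin.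

How often such an estimate holds was counted on some computed cases of the class; for further cases it may hold less often.

With the geometries unchanged, a better level, ωB97M-V/def2-TZVP, gives this step a reaction energy of -27.7 kcal/mol.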